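Notes to self on one step, labels kept on: `O=C1CC[N+:8](=[CH2:3])[N-:7]1.C[C:6]#[C:4]c1cc(F)cc(F)c1>>C[C:6]1=[C:4](c2cc(F)cc(F)c2)[N:7]2C(=O)CC[N:8]2[CH2:3]1`.

Start with the left side. The five-membered ring holds N8, N7, a carbonyl carbon and two methylene carbons. N7 carries the formal negative charge and sits next to the carbonyl carbon, and N8 carries the formal positive charge. C3 is a methylene end, double-bonded to N8 outside the ring. In the other partner, C6 bears a methyl group and C4 bears an aryl ring with two fluorine atoms, and a triple bond joins C6 and C4. Reading across the arrow, two bonds form: C3-C6 and N7-C4. C3-N8 drops to a single bond, and C6-C4 is drawn double on the right, with the methyl and aryl groups in place. The right side has a new five-membered ring of C3, C6, C4, N7 and N8, which shares the two nitrogens with the old ring.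

As drawn, from left to right, this step is a 1,3-dipolar cycloaddition of an azomethine imine to an alkyne.

The saddle point and the minima on both sides were optimised at B3LYP-D3(BJ)/def2-SVP, in gas phase, and each other level here is a single point on those structures. How high is the barrier at each of these levels? And how far does each single point stand from the geometry's own level?

Unless the sentence names something else, read every energy as electronic energy at B3LYP-D3(BJ)/def2-SVP in the gas phase and every barrier as measured from the complex of the two partners.

The geometry's own level gives a 14.9 kcal/mol barrier at B3LYP-D3(BJ)/def2-SVP in the gas phase, in electronic energy, above the complex of the two partners. The single points come one functional after another, each with its basis set. The first of them is a 15.8 kcal/mol barrier at B3LYP/def2-SVP//B3LYP-D3(BJ)/def2-SVP in the gas phase, in electronic energy, above the complex of the two partners. Next stands a 13.4 kcal/mol barrier at PBE0-D3(BJ)/def2-SVP//B3LYP-D3(BJ)/def2-SVP in the gas phase, in electronic energy, above the complex of the two partners. The pair that shares one functional on two basis sets opens with an 18.7 kcal/mol barrier at M06-2X/6-311+G(d,p)//B3LYP-D3(BJ)/def2-SVP in the gas phase, in electronic energy, above the complex of the two partners. Its second member brings a 19.9 kcal/mol barrier at M06-2X/def2-TZVP//B3LYP-D3(BJ)/def2-SVP in the gas phase, in electronic energy, above the complex of the two partners. The series closes with a 20.4 kcal/mol barrier at ωB97X-D/def2-TZVP//B3LYP-D3(BJ)/def2-SVP in the gas phase, in electronic energy, above the complex of the two partners.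

Now the other end of the path. What separates the minima on the two sides of the saddle point? The step carries a -47.8 kcal/mol reaction energy at B3LYP-D3(BJ)/def2-SVP in the gas phase, in electronic energy, between the minima at the two ends of the path. The first single point returns a -47.7 kcal/mol reaction energy at B3LYP/def2-SVP//B3LYP-D3(BJ)/def2-SVP in the gas phase, in electronic energy, between the minima at the two ends of the path. Next stands a -57.4 kcal/mol reaction energy at PBE0-D3(BJ)/def2-SVP//B3LYP-D3(BJ)/def2-SVP in the gas phase, in electronic energy, between the minima at the two ends of the path. The shared-functional pair opens with a -45.4 kcal/mol reaction energy at M06-2X/6-311+G(d,p)//B3LYP-D3(BJ)/def2-SVP in the gas phase, in electronic energy, between the minima at the two ends of the path. Its second member brings a -44.6 kcal/mol reaction energy at M06-2X/def2-TZVP//B3LYP-D3(BJ)/def2-SVP in the gas phase, in electronic energy, between the minima at the two ends of the path. The series closes with a -47.6 kcal/mol reaction energy at ωB97X-D/def2-TZVP//B3LYP-D3(BJ)/def2-SVP in the gas phase, in electronic energy, between the minima at the two ends of the path.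

Back to the barrier, and to the distance of each single point from the geometry's own level, taken in the same order. To open, with B3LYP-D3(BJ)/def2-SVP as the reference, B3LYP/def2-SVP//B3LYP-D3(BJ)/def2-SVP moves the barrier, counted from the complex of the two partners, by no more than 0.9 kcal/mol, in electronic energy in the gas phase: the two values count as about the same. For the next single point, with B3LYP-D3(BJ)/def2-SVP as the reference, PBE0-D3(BJ)/def2-SVP//B3LYP-D3(BJ)/def2-SVP gives a barrier, counted from the complex of the two partners, that is 1.5 kcal/mol lower, in electronic energy in the gas phase. Within the shared-functional pair, with B3LYP-D3(BJ)/def2-SVP as the reference, M06-2X/6-311+G(d,p)//B3LYP-D3(BJ)/def2-SVP gives a barrier, counted from the complex of the two partners, that is 3.8 kcal/mol higher, in electronic energy in the gas phase. For the second member of that pair, with B3LYP-D3(BJ)/def2-SVP as the reference, M06-2X/def2-TZVP//B3LYP-D3(BJ)/def2-SVP gives a barrier, counted from the complex of the two partners, that is 5.0 kcal/mol higher, in electronic energy in the gas phase. And for the closing single point, with B3LYP-D3(BJ)/def2-SVP as the reference, ωB97X-D/def2-TZVP//B3LYP-D3(BJ)/def2-SVP gives a barrier, counted from the complex of the two partners, that is 5.5 kcal/mol higher, in electronic energy in the gas phase.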